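How far along its path does the saddle point of this step lie, and does the step stand with the others of its class?

Start at the reactant end of the path, before any bond has started to change. The step as drawn is `COc1ccc([C@H:1]2[CH2:4][CH:3]=[N:7]2)cc1>>COc1ccc(/[CH:1]=[N:7]\[CH:3]=[CH2:4])cc1`. The step drawn here, read from left to right, is a four-electron ring opening of a 1-azetine.

Let us walk through the left-hand structure atom by atom. It holds a four-membered ring made of C1, C4, C3 and N7, with one double bond in that ring, between C3 and N7. C1 is a saturated carbon: it carries one hydrogen and a phenyl group, and that phenyl group bears a methoxy group para to C1. As drawn, C1 is also the stereocentre of the molecule. Going round the ring from C1 we reach C4, a methylene group, and C4 is joined to C3, which carries one hydrogen. N7 carries no substituent, and a single bond joins it to C1. The phenyl group on C1 is thus the one substituent on the ring, and C3 and C4 bear hydrogens alone.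

Now the right-hand structure. It is an open chain that runs from the phenyl group through C1, N7 and C3 to C4. C1 keeps its hydrogen and its phenyl group and is doubly bonded to N7. N7 is singly bonded to C3, and C3, with its one hydrogen, is doubly bonded to C4, which is now a terminal methylene end. No atom enters or leaves: the two structures are isomers.

Set the two structures side by side and four bonds differ. C4-C1 breaks, and that is the one bond lost in this step. C4-C3 rises to a double bond. N7-C1 rises to a double bond. C3-N7 drops to a single bond. Every other bond of the molecule, those of the phenyl and methoxy groups included, stands alike on both sides.

At B3LYP-D3(BJ)/def2-SVP in the gas phase: electronic energies, counted from the minimum at the reactant end of the path; a bond's progress is the share made of its change in Wiberg bond order between the path's two ends. 34.4 kcal/mol is the barrier, -10.3 kcal/mol the reaction energy. The saddle point in numbers: C4-C1 2.17 Å (bond order 0.52). The 284 steps of its class, computed alike, have a median of 46% for how far the breaking bond has come at the saddle point, and eight of ten lie between 44% and 50%; here it is 51%: this step lies at the upper edge of that span, within a point of its end. Of these steps the half with a reaction energy of -6.2 kcal/mol or under has its saddle points at a median of 45%, the other half at 47%: in this class the bonds have come less far at the saddle points of the more downhill steps; this step is of the more downhill half. Beside two other classes computed alike, from the most downhill on, each with its median reaction energy and the median of how far the bonds have come at its saddle points: 67 steps of the kind a diimide reduction of an alkyne: -89.5 kcal/mol, 15%; 97 steps of the kind a transfer of two hydrogens from an amine borane to a carbonyl group: -15.3 kcal/mol, 38%; this step's own class, 284 steps: -6.2 kcal/mol, 46%. Eight of ten or more of the steps of this step's class keep within 4 points of its median; allow for as much on a next step of the class; less far the more downhill that next step is.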